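I start at the reactant end of the path. Two molecules stand there, `CC#[N+][O-]` and `COCC=S`. I write the whole step out with its labels: `C[C:3]#[N+:9][O-:2].COC[CH:7]=[S:6]>>COC[C@H:7]1[O:2][N:9]=[C:3](C)[S:6]1`. The step drawn here, read from left to right, is a 1,3-dipolar cycloaddition of a nitrile oxide to a thiocarbonyl group.

Now I read the left side, one partner at a time. In `C[C:3]#[N+:9][O-:2]` a methyl group sits on C3. C3 is triple-bonded to N9. N9 carries the positive charge. N9 is also joined to O2, and O2 carries the negative charge. That gives me a chain of three atoms, C3, N9 and O2, with the methyl group on one end.

In `COC[CH:7]=[S:6]` C7 is double-bonded to S6. C7 also bears one hydrogen and a methoxymethyl group. S6 has no other neighbour.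

Now the right side. In `COC[C@H:7]1[O:2][N:9]=[C:3](C)[S:6]1` I count a ring of five atoms: C3, S6, C7, O2 and N9. Two new bonds have to appear. C3-S6 forms. O2-C7 forms. Each end of the three-atom chain has found one end of the carbon-sulfur double bond. S6-C7 drops to a single bond. C3-N9 is drawn triple on the left and double on the right. The methyl group stays on C3. The methoxymethyl group stays on C7.

That settles the drawing. The numbers need a convention. Energies are given in electronic energy at B3LYP-D3(BJ)/def2-SVP in the gas phase, unless something else is named, and a barrier is counted from the complex of the two partners. Bond orders are Wiberg bond orders in the IAO basis.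

I walk the path from the reactant end. I look at C3-S6 and O2-C7. At 3% of the stretch of the path in which the bonds change the electronic energy at B3LYP-D3(BJ)/def2-SVP in the gas phase is 2.6 kcal/mol above the complex of the two partners, with C3-S6 at 2.80 Å (bond order 0.06), O2-C7 at 2.57 Å (0.08).

Next I want the top of the climb. Where does the transition state lie? The transition state comes at 32% of the stretch of the path in which the bonds change. How high does it stand? The calculation finds a barrier in electronic energy above the complex of the two partners at B3LYP-D3(BJ)/def2-SVP in the gas phase that comes to 5.7 kcal/mol. Beside it stands a barrier in electronic energy above the complex of the two partners at ωB97M-V/def2-TZVP//B3LYP-D3(BJ)/def2-SVP in the gas phase that comes to 7.5 kcal/mol. How far have the bond changes come at that point? Judged by how far the bond changes have come at the transition state, 23% on average (under 40% early, over 60% late), the transition state is early; the per cent of the stretch says where it lies on the way, which is another measure. The path runs in one stage.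

I stay with C3-S6 and O2-C7. At 49% of the stretch of the path in which the bonds change the electronic energy at B3LYP-D3(BJ)/def2-SVP in the gas phase is 2.7 kcal/mol above the complex of the two partners, with C3-S6 at 2.29 Å (bond order 0.49), O2-C7 at 2.11 Å (0.41). At 49% of that stretch the path is not yet at its end: the energy there lies 39.2 kcal/mol above the minimum at the product end of the path. The step carries a reaction energy of -36.5 kcal/mol in electronic energy between the minima at the two ends of the path at B3LYP-D3(BJ)/def2-SVP in the gas phase. B3LYP-D3(BJ)/def2-SVP puts this step's reaction energy too high: on the same geometries ωB97M-V/def2-TZVP gives -44.5 kcal/mol.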